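`COc1ccc([C:8]2=[CH:1][C@@:2]3(F)[C:5](=O)[O:4][C@@H:3]2[CH:7]=[CH:9]3)cc1>>O=[C:5]=[O:4].COc1ccc(-[c:8]2[cH:3][cH:7][cH:9][c:2](F)[cH:1]2)cc1`

`CC(C)(C)[C:8]1=[CH:1][C@:2]2(F)[C:5](=O)[O:4][C@H:3]1[CH:7]=[CH:9]2>>O=[C:5]=[O:4].CC(C)(C)[c:8]1[cH:3][cH:7][cH:9][c:2](F)[cH:1]1`

Taken from left to right as drawn, the one reaction is a retro-Diels-Alder loss of carbon dioxide from the bicyclic adduct of a 2-pyrone and an alkyne and so is the other.

One group is changed between the two structures: the 4-methoxyphenyl member carries a 4-methoxyphenyl ring on C8, and the tert-butyl member carries a tert-butyl group there. The left-hand side of each reaction is one bicyclic lactone. Its six-membered carbon ring runs C1, C2, C9, C7, C3, C8, with double bonds at C1-C8 and C9-C7. An ester bridge of C5 and O4 links C2 to C3, and fluorine sits on C2. The right-hand side of each reaction is two separate molecules: carbon dioxide, built from C5, O4 and the carbonyl oxygen, and a benzene ring made of the six ring carbons. Two bonds are gone in both members, C2-C5 and C3-O4. No pair of atoms unbonded on the left-hand side is bonded on the right-hand side. O4-C5 rises to a double bond. C2-C1, C2-C9, C7-C3 and C3-C8 gain double-bond character in the benzene ring, and C1-C8 and C9-C7 are bonds of that ring too. The changed group is on C8 on both sides. C8 is bonded directly to C3, one end of the broken C3-O4 bond, and C1 lies between C8 and C2, one end of the broken C2-C5 bond. On the right-hand side the group is a substituent of the benzene ring, with C1 between its carbon and C2.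

One definition serves both members: right-hand side less left-hand side, taken between the separate, relaxed molecules of the two sides; the same structures, those optimised at B3LYP-D3(BJ)/def2-SVP, are used at both levels; the four reaction energies are electronic energies, computed for the gas phase; lower means further towards the negative; at 1.0 kcal/mol or less apart, two reaction energies are too close to call.

The reaction energies at B3LYP-D3(BJ)/def2-SVP are -50.5 kcal/mol (the 4-methoxyphenyl member) and -48.9 kcal/mol (the tert-butyl member); the 4-methoxyphenyl member's reaction energy is the lower of the two, by 1.6 kcal/mol.

Taken at B3LYP-D3(BJ)/def2-TZVP, the reaction energy is -55.5 kcal/mol in the 4-methoxyphenyl member's case and -53.9 kcal/mol in the tert-butyl member's: a difference of 1.6 kcal/mol, and the 4-methoxyphenyl member lies lower.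

On paper, the tert-butyl member's reaction forwards and the 4-methoxyphenyl member's backwards add up to an exchange, whose energy is the tert-butyl member's reaction energy less the 4-methoxyphenyl member's.

The shifts from B3LYP-D3(BJ)/def2-SVP to B3LYP-D3(BJ)/def2-TZVP are -5.0 kcal/mol (the 4-methoxyphenyl member) and -5.0 kcal/mol (the tert-butyl member); the difference is +1.6 kcal/mol both times: unchanged to the tenth.

In this class, where 326 pairs of 245 reactions are counted, by size, reaction energies shift by 5.4 kcal/mol in the median and differences change by 0.3 kcal/mol; eight in ten differences change by no more than 0.5 kcal/mol; 247 pairs can be ranked at B3LYP-D3(BJ)/def2-SVP, and at B3LYP-D3(BJ)/def2-TZVP the ranking is unchanged in 228, reversed in none and lost, as too close, in 19; that count includes this pair.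

On a further pair from this class, take the difference at B3LYP-D3(BJ)/def2-TZVP to be its value at B3LYP-D3(BJ)/def2-SVP: within 0.5 kcal/mol of that value eight times out of ten; in 228 of the 247 ranked pairs the lower member stays the same; one reaction energy alone shifts by 5.4 kcal/mol in the median, at least double the 0.3 kcal/mol of a difference; the counts compare one setting with the other and give no verdict on either level.

In this pair the difference is the same to the tenth at both settings, within the rule's 0.5 kcal/mol; and the 4-methoxyphenyl member keeps the lower reaction energy from B3LYP-D3(BJ)/def2-SVP to B3LYP-D3(BJ)/def2-TZVP.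

How often such an estimate holds was counted on some computed cases of the class; for further cases it may hold less often.

The reaction energies are better taken from ωB97M-V/def2-TZVP, which on the same geometries gives -46.8 kcal/mol for the 4-methoxyphenyl member and -44.6 kcal/mol for the tert-butyl member.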